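Notes on this one, starting with what sits where in `C[C:7]#[N+:3][S-:4].COC(=O)[C:6]#[C:5]C(F)(F)F>>COC(=O)[c:6]1[c:7](C)[n:3][s:4][c:5]1C(F)(F)F`. The small partner is a chain of three atoms, C7, N3 and S4, and its one substituent is a methyl group on C7. N3 carries the formal plus charge and S4 the formal minus, and C7-N3 is drawn as a triple bond. S4 is the bare end of the chain, bonded to N3 and to nothing else. The other partner has two carbons joined by a triple bond, C6-C5. C6 carries the ester group, attached through its carbonyl carbon, and C5 carries the trifluoromethyl group. Neither of these two carbons has a hydrogen, and no hydrogen moves anywhere in this step.

Now walk round the ring of the product: C6 to C7, C7 to N3, N3 to S4, S4 to C5, C5 back to C6. The two ends of the chain each pick up one carbon of the triple bond. C7-C6 forms and S4-C5 forms, in the same step. Nitrogen and sulfur stay bonded to each other throughout, and every atom of both partners ends up in the product.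

The product is a five-membered ring of one nitrogen, one sulfur and three carbons. The carbon with the ester group is bonded to the carbon with the methyl group, and the carbon with the trifluoromethyl group is bonded to sulfur. How high is the barrier to making these two bonds?

Energies are electronic, at B3LYP-D3(BJ)/def2-SVP; the barrier is counted from the complex of the two partners; each number in a solvent rests on single points at the gas-phase geometries and is set against the gas phase; 0.5 kcal/mol or less counts as about the same. The calculation gives this step a barrier of 7.0 kcal/mol in the gas phase. For acetonitrile, the conductor-like model raises the barrier by 0.3 kcal/mol; SMD raises it by 0.3 kcal/mol: both count as about the same as in the gas phase. For toluene, the conductor-like model raises the barrier by 0.1 kcal/mol; SMD raises it by 0.6 kcal/mol: the first counts as about the same as in the gas phase. Between the two solvents in the conductor-like model the barrier differs by 0.2 kcal/mol, which counts as about the same. The ester group stays on C6 and the trifluoromethyl group stays on C5 from one side of the arrow to the other. The charges are IAO charges. The labelled atoms are C7, N3 and S4 of the chain and C6 and C5 of the other partner: C7-C6 and S4-C5 form between them, and C7-N3 and C6-C5 change from drawn triple bonds to ring bonds. The labelled atoms bear 0.16 e more charge, whatever its sign, at the transition state than at the reactant end of the path. Take 100 steps computed alike whose labelled atoms bear over 0.10 e more charge, signs aside, at the transition state: acetonitrile in the conductor-like model lowers the barrier in 64 of them, leaves it about the same in 21 and raises it in 15; this step is among the 21 with about the same barrier; in SMD acetonitrile leaves this step's barrier about the same.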